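In `FC(F)(F)[C:8]([CH:6]=[CH2:4])=[CH2:1].N#C[C:3]#[C:2]C#N>>N#C[C:3]1=[C:2](C#N)[CH2:1][C:8](C(F)(F)F)=[CH:6][CH2:4]1`, a trifluoromethyl group sits on C8, next to the reacting methylene end C1, and each of the alkyne carbons C2 and C3 carries a cyano group.

The step drawn here, read from left to right, is a Diels-Alder reaction with an alkyne as the dienophile.

The left side holds two molecules. The diene `[CH2:4]=[CH:6][C:8](=[CH2:1])C(F)(F)F` is a chain of four carbons, C1, C8, C6 and C4, with C8-C1 and C4-C6 drawn as double bonds and C6-C8 as a single bond between them. C4 is the other methylene end, and C6 bears one hydrogen. The alkyne `N#C[C:3]#[C:2]C#N` has its triple bond C3-C2 between the two cyano groups. The right side holds one molecule, the six-membered ring `N#C[C:3]1=[C:2](C#N)[CH2:1][C:8](C(F)(F)F)=[CH:6][CH2:4]1`. Two bonds form, both single: C4-C3 joins one diene end to one alkyne carbon, and C1-C2 joins the other end to the other alkyne carbon. C8-C1 drops to a single bond, and C4-C6 drops to a single bond. C6-C8 rises to a double bond. C3-C2, triple in the alkyne, is a double bond in the ring. In the drawn ring, the two cyano groups stand on neighbouring carbons, C2 and C3, and the trifluoromethyl group stands on the alkene carbon C8, which is bonded to C1.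

One set of geometries, optimised at B3LYP-D3(BJ)/def2-SVP, serves both levels; the energies are electronic, in the gas phase; reaction energies are differences between the separate, relaxed molecules of the two sides.

The reaction energy of this step is -61.5 kcal/mol at B3LYP/def2-SVP, -68.9 kcal/mol at B3LYP-D3(BJ)/def2-SVP: the reaction energy shifts by -7.4 kcal/mol.

For this class (121 counted steps), the median shift is -8.6 kcal/mol, with eight of ten between -10.8 kcal/mol and -6.9 kcal/mol; this step, one of those counted, lies inside that span.

For a further step of this class, take 8.6 kcal/mol off the value at B3LYP/def2-SVP, and the result estimates its reaction energy at B3LYP-D3(BJ)/def2-SVP, with a margin of 2.2 kcal/mol (how far the span above reaches from its median); what the margin covers is the shift's spread among the counted steps, not the error of either level.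

On this step: -61.5 kcal/mol less 8.6 kcal/mol gives -70.1 kcal/mol; the value computed at B3LYP-D3(BJ)/def2-SVP is -68.9 kcal/mol, 1.2 kcal/mol away, inside the margin.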